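`CC(C)(C)[C:6]#[N+:4][N-:1]C.CC(=O)[C:5]#[CH:2]`

C6-C2 and N1-C5 are the two bonds to be made in `CC(C)(C)[C:6]#[N+:4][N-:1]C.CC(=O)[C:5]#[CH:2]>>CC(=O)[c:5]1[n:1](C)[n:4][c:6](C(C)(C)C)[cH:2]1`. As drawn, from left to right, this step is a 1,3-dipolar cycloaddition of a nitrile imine to an alkyne.

What does each molecule bring? The left-hand molecule, `C[N-:1][N+:4]#[C:6]C(C)(C)C`, is a chain of C6, N4 and N1: C6 is triple-bonded to N4, which carries the formal positive charge, and N4 is singly bonded to N1, which carries the formal negative charge. The other molecule, `[CH:2]#[C:5]C(C)=O`, is a terminal alkyne whose triple bond joins C2 to C5.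

What sits at the reacting atoms? C6 bears a tert-butyl group and N1 a methyl group. C5 bears an acetyl group and C2 a hydrogen.

Which end meets which? The carbon with the tert-butyl group bonds to the alkyne carbon with the hydrogen, and the nitrogen with the methyl group bonds to the alkyne carbon with the acetyl group.

What comes out? The product, `CC(=O)[c:5]1[cH:2][c:6](C(C)(C)C)[n:4][n:1]1C`, is a neutral pyrazole, a five-membered ring with two adjacent nitrogens. Its ring runs C5, N1, N4, C6, C2 and back to C5.

And what is broken? No pair of atoms comes apart. The triple bonds C6-N4 and C2-C5 each end as a ring bond of the product, with their atoms still joined.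

Both levels are run on one set of geometries, from B3LYP-D3(BJ)/def2-SVP; reaction energies are differences between the separate, relaxed molecules of the two sides; all energies are electronic energies in the gas phase. At M06-2X/def2-TZVP this step's reaction energy is -116.6 kcal/mol; at ωB97M-V/def2-TZVP it is -119.7 kcal/mol: a shift of -3.1 kcal/mol. Among the 384 steps counted for this class, the shift has its median at -4.0 kcal/mol; -5.1 kcal/mol to -3.1 kcal/mol holds eight of ten; this step, one of those counted, lies at the upper end of that span. Given a further step of the class, take 4.0 kcal/mol off the value at M06-2X/def2-TZVP, and the result estimates its reaction energy at ωB97M-V/def2-TZVP; the margin is 1.1 kcal/mol, as far as that span reaches from the median; the margin is on the shift between the two levels alone, not on how accurate either level is. Applied to this step, the rule turns -116.6 kcal/mol into -120.6 kcal/mol (less 4.0 kcal/mol), where ωB97M-V/def2-TZVP gives -119.7 kcal/mol; the difference, 0.9 kcal/mol, is inside the margin.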